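For the step `[H]/N=[CH:5]\[C:2](=O)[N:7](C)/[C:3](N)=N/[H]>>C[N:7]=[C:2]=O.[H]/N=[CH:5]\[C:3](N)=N\[H]`, how high is the barrier above the reactant, and what is the reaction energy? The answer is wanted in the following convention. The RGD1 data set gives the saddle point and the energies: electronic energies at B3LYP-D3/TZVP in the gas phase, each side as the set optimised it, each molecule on its own. Ours, on the set's geometries, are the bond orders (Wiberg, IAO basis) and the IAO charges, at B3LYP-D3(BJ)/def2-SVP. The set assigned the saddle point to this reaction with a trained classifier, and it reports no path followed from it at a DFT level.

The solution begins with the drawn structures. In the reactant, C2 is a carbonyl carbon bonded to the imine carbon C5 on one side and to N7 on the other. N7 carries a methyl group and is also bonded to the guanidine carbon C3. On the product side there are two molecules. One holds N7 and C2 with the methyl group and the oxygen; the other holds C5 bonded directly to C3. So C3-C5 forms, while C2-C5 breaks and N7-C3 breaks. N7-C2 is kept and rises to a double bond. The four reacting atoms C2, C5, C3 and N7 form a ring of four atoms at the transition state.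

What does this ring look like at the saddle point? The optimised structure shows lengths of 1.79 Å for C3-C5 and 2.24 Å for C2-C5 and 1.56 Å for N7-C3 at the transition state. How far has each of the three forming and breaking bonds come there? In shares of the change: C3-C5 stands at 62% of its change in bond order, C2-C5 stands at 81% of its change in bond order, and N7-C3 stands at 28% of its change in bond order. How do the two breaking bonds compare? By their computed bond orders, the bond order of C2-C5 at the transition state, 0.18, is smaller than that of N7-C3, 0.72. What has become of the bond that is kept? The analysis finds an N7-C2 bond order of 1.53 at the transition state. Where does the saddle point stand between the two sides? On average the three forming and breaking bonds stand at 57% of their change in bond order, and this is a central transition state.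

How high is the climb? The calculation gives an 88.4 kcal/mol barrier above the reactant. How do the two sides compare in energy? The data set has a reaction energy that comes to 10.2 kcal/mol. For the back reaction there is a 78.1 kcal/mol reverse barrier above the separate products.

The answer: a barrier of 88.4 kcal/mol above the reactant at B3LYP-D3/TZVP; a reaction energy of 10.2 kcal/mol at B3LYP-D3/TZVP.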